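On seeing two molecules of the same chloro-substituted ketene, the forecaster thought of a head-to-tail dimerisation that would close a lactone ring. The terminal carbon of one molecule was expected to reach for the central carbon of the other, and the oxygen of the second molecule was expected to close onto the central carbon of the first only once that carbon-carbon contact was under way. The forecaster argued that the lone pairs on oxygen would spare the ring closure the orbital twisting of a cycloaddition between simple alkenes, and that the barrier should therefore stay below that of such a process. On the chlorine atoms the forecaster reasoned that they would pull in two directions. One chlorine should make the attacked central carbon a readier target, while the other should weaken the attacking carbon. The forecaster judged that the two effects would roughly cancel, and that the weakened attacking end would still add somewhat to the parent ketene's barrier. For the geometry at the saddle point, the carbon-carbon contact was expected to be clearly forming, and the carbon-oxygen contact was expected to remain the longer of the two. The forecaster assumed that a four-membered lactone would release only a limited amount of energy, and it reasoned that the transition state should therefore be central.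

Before the calculation is consulted, the drawn structures fix the bookkeeping. The labelled reaction is `O=[C:6]=[CH:5]Cl.ClC=[C:8]=[O:1]>>O=[C:6]1[C@@H:5](Cl)/[C:8](=C\Cl)[O:1]1`, and partner A is `O=C=CCl`, which bears C5 and C6, and partner B is `O=C=CCl`, which bears O1 and C8. Two new bonds are needed to make the product `O=[C:6]1[O:1]/[C:8](=C/Cl)[C@@H:5]1Cl`: C5-C8 forms and C6-O1 forms. The ring of the drawn product has four members, namely three carbons and one oxygen, with a carbonyl group on one ring carbon and a chloromethylidene group on another.

The geometry comes first. In the optimised saddle point, the carbon-carbon contact appears as a C5-C8 distance of 1.92 Å at the transition state, to be set beside a C5-C8 distance of 1.50 Å at the product end of the path. On this length, the blind forecast of 2.05 Å for C5-C8 at the transition state is 0.13 Å longer than the calculated value and counts as a hit. The ring-closing contact is found as a C6-O1 distance of 2.32 Å, against a C6-O1 distance of 1.39 Å at the product end of the path. The blind forecast of 2.50 Å for C6-O1 at the transition state is 0.18 Å longer than the calculated value.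

Lengths alone do not say how much bonding has developed, and for that question a convention is required: the charges are IAO charges and the bond orders are of Wiberg's kind, in the IAO basis, at B3LYP-D3(BJ)/def2-SVP. By this measure the bond order of C5-C8 at the transition state, 0.45, is larger than that of C6-O1, 0.13. The two bonds already present in the partners have responded as well, and the calculation finds C5-C6 with a bond order of 1.31 at the transition state and C8-O1 with a bond order of 1.59. Expressed as progress, the two forming bonds have made 29% of their change in bond order on average. As to where the saddle point lies along the path, the blind forecast that the transition state would be central does not hold: the saddle point is early.

What it costs to bring each molecule into its shape at the saddle point can be asked separately for the two partners. Here the electronic distortion energy of partner B at B3LYP-D3(BJ)/def2-SVP in the gas phase, 17.3 kcal/mol, is larger than that of partner A, 10.0 kcal/mol. Against these costs stands an electronic interaction energy of -13.7 kcal/mol between the two distorted partners at the transition state at B3LYP-D3(BJ)/def2-SVP in the gas phase.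

The energies of the step itself remain, and their convention is stated once: what follows is electronic energy at ωB97M-V/def2-TZVP on geometries from B3LYP-D3(BJ)/def2-SVP in the gas phase wherever nothing else is named, with each barrier counted from the separated molecules. The ring closure comes with a reaction energy of -37.3 kcal/mol in electronic energy between the separate, relaxed molecules of the two sides at ωB97M-V/def2-TZVP//B3LYP-D3(BJ)/def2-SVP in the gas phase. The height of the saddle point depends on the functional and basis set used on the fixed geometries; one of the alternatives yields a barrier in electronic energy above the separated molecules at ωB97X-D/def2-TZVP//B3LYP-D3(BJ)/def2-SVP in the gas phase that comes to 18.4 kcal/mol. The geometry level itself yields a barrier in electronic energy above the separated molecules at B3LYP-D3(BJ)/def2-SVP in the gas phase that comes to 13.7 kcal/mol. The reference value for this discussion is a barrier in electronic energy above the separated molecules at ωB97M-V/def2-TZVP//B3LYP-D3(BJ)/def2-SVP in the gas phase that comes to 16.1 kcal/mol. Set against that value, the blind forecast of 27.0 kcal/mol for the barrier in electronic energy above the separated molecules at ωB97M-V/def2-TZVP//B3LYP-D3(BJ)/def2-SVP in the gas phase lies 10.9 kcal/mol over the calculated value.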